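The reactant `C/[N:4]=[C:2](\O)N[O:8][CH:5]=O` carries a methyl group on the imine nitrogen N4, which is doubly bonded to C2. C2 also bears a hydroxyl group and a second nitrogen, and that nitrogen is joined to O8. O8 in turn holds the formyl carbon C5. In the product `C[N:4]([CH:5]=O)[C@:2]1(O)N[O:8]1` the formyl group sits on N4, beside the methyl group, and O8 is bonded to C2, so a ring of three atoms has closed from C2, the second nitrogen and O8.

Which bonds must change? C5-N4 forms, C2-O8 forms, and C5-O8 breaks. C2-N4 drops to a single bond. The reacting atoms N4, C2, O8 and C5 make up a ring of four atoms at the transition state.

What would one expect from the structures alone? The forecaster reasoned that N4 would attack the formyl carbon with its lone pair, so that C5-N4 should change earliest. It reasoned that O8 would be released only once this attack has gone some way, and that O8 would then be pushed onto C2. The closure of the small ring was expected to be the final event. The forecaster therefore pictured a path in two stages, addition of nitrogen and then expulsion and capture of O8. The forecaster argued that the product gives up the conjugation of the amidine and gains a small ring, so the transition state should come late and the barrier should be high.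

Two conventions are needed for following the path. On the energies, what follows is electronic energy at B3LYP-D3(BJ)/def2-SVP in the gas phase wherever nothing else is named, with each barrier counted from the minimum at the reactant end of the path. On the bonds, by bond order is meant the Wiberg bond order in the IAO basis.

Where do the three bonds stand in the middle of the stretch? The place to look is the formyl carbon, between its old partner O8 and its new partner N4, with the distance from O8 to C2 beside it: 49% into the stretch of the path in which the bonds change, the electronic energy at B3LYP-D3(BJ)/def2-SVP in the gas phase stands at 37.8 kcal/mol above the minimum at the reactant end of the path; C5-N4 is 1.63 Å long (bond order 0.67), C2-O8 is 2.13 Å long (0.05), C5-O8 is 1.81 Å long (0.52).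

Where does the top of the path lie? In the calculation, the transition state comes at 66% of the stretch of the path in which the bonds change. On the position of the saddle point, the blind forecast that the transition state would be late does not hold: judged by how far the bond changes have come, the transition state is central.

How high is that top? The climb comes out as a barrier of 44.6 kcal/mol in electronic energy above the minimum at the reactant end of the path at B3LYP-D3(BJ)/def2-SVP in the gas phase. An energy at a second level on the same geometry yields a barrier of 45.1 kcal/mol in electronic energy above the minimum at the reactant end of the path at ωB97M-V/def2-TZVP//B3LYP-D3(BJ)/def2-SVP in the gas phase. As to the height, the blind forecast of 48.0 kcal/mol for the barrier in electronic energy above the minimum at the reactant end of the path at B3LYP-D3(BJ)/def2-SVP in the gas phase was 3.4 kcal/mol too high.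

Do the bonds change one after the other? The blind forecast that C5-N4 would change before C2-O8 along the path holds: along the path C5-N4 changes before C2-O8. For the bond to the leaving oxygen, along the path C5-O8 changes before C2-O8.

Does the path pause on its way? The blind forecast that the path would run in two stages does not hold: the path runs in one stage.

What is left to look at is the product end, where the small ring at C2 and the new amide nitrogen can be inspected: 100% into the stretch of the path in which the bonds change, the electronic energy at B3LYP-D3(BJ)/def2-SVP in the gas phase stands at 18.9 kcal/mol above the minimum at the reactant end of the path; C5-N4 is 1.40 Å long (bond order 1.09), C2-O8 is 1.40 Å long (0.88), C5-O8 is 2.63 Å long (0.01).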